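A tert-butyl group on nitrogen and two methyl groups on the far end of a carbon-carbon double bond are what catch the eye in this step: `C[C:9](C)=[CH:8][NH:7][C:1](C)(C)[CH3:5]>>C[C:9](C)(/[CH:8]=[NH+:7]\[C-:1](C)C)[CH3:5]`. A class here gathers steps in which the same bonds change; in this step a carbon-carbon bond forms, a carbon-carbon bond breaks, a carbon-nitrogen single bond becomes a double bond and a carbon-carbon double bond becomes a single bond; its fellow members are steps that start from one molecule, from a public data set, recomputed here. Of a structure only the changing bonds, and which of them have an atom in common, decide on membership; 9 non-hydrogen atoms is the largest member's size.

The reactant is a neutral enamine, one molecule with no formal charges. N7 carries one hydrogen and links two carbons, an alkene carbon on one side and a saturated carbon on the other. The alkene carbon is C8, which bears one hydrogen and is double-bonded to C9. C9 holds two methyl groups and no hydrogen. The saturated carbon is C1, the central carbon of the tert-butyl group, and it holds three methyl groups, one of which is C5. The reacting atoms make a chain of C1, N7, C8 and C9, with the methyl carbon C5 attached at the C1 end of that chain.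

In this step C1-C5 breaks and C5-C9 forms, and these two bonds have C5 in common. C9-C8 drops to a single bond. The product is again one neutral molecule, now with two formal charges. The new C5-C9 bond gives C9 three methyl groups, a tert-butyl group on C8. C8 is doubly bonded to N7, N7 bears the positive charge and its hydrogen, and C1 bears the negative charge and two methyl groups.

Both barriers count from the minimum at the reactant end of the path, at B3LYP-D3(BJ)/def2-SVP, with geometries and harmonic frequencies of that level, as an ideal gas at 298.15 K and 1 atm; in this class one molecule passes through the saddle point. Zero-point energy, thermal enthalpy and entropy all change on the way up; the first two changes, and minus the temperature times the third, make the electronic barrier a free energy of activation. This step's barrier goes from 83.2 kcal/mol in electronic energy to 81.2 kcal/mol in free energy: by -2.0 kcal/mol. 36 steps of the class are counted: their median correction is -2.3 kcal/mol, and four of five run from -3.8 kcal/mol to -0.8 kcal/mol; this step's correction lies inside that range. With only the electronic barrier of a further step in hand: take off 2.3 kcal/mol, keep 1.5 kcal/mol as margin; at least four of five counted steps lay inside. For this step the median correction gives 80.9 kcal/mol, the computed barrier 81.2 kcal/mol: a gap of 0.3 kcal/mol, inside the margin. B3LYP-D3(BJ)/def2-SVP puts this step's electronic barrier too low: on the same geometries ωB97M-V/def2-TZVP gives 91.4 kcal/mol.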